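In `[CH2:5]=[CH:9]COc1c(cc2oc3c(c2[c:3]1)c(=O)oc1ccccc13)C(N1CCCCC1)=O>>C1N(C(c2c3[c:3](c4c5c(oc4c2)c2ccccc2oc5=O)[CH2:5][CH:9]CO3)=O)CCCC1` one bond forms, C5-C3, and none breaks. C5-C9 falls to a single bond. In the reactant the unpaired electron sits on C3, and in the product it sits on C9, the inner carbon of the allyl group. As drawn, the step is a six-membered ring closure by an aryl radical onto an allyl group. The structures show what surrounds the reacting atoms. C3 is a carbon of the benzene ring, and one of its neighbours is a ring-fusion carbon of the furan ring. Its other neighbour carries the ether oxygen, which is joined through a methylene group to C9. The next ring carbon along bears the carbonyl group of the piperidine amide. Three questions are open. How far apart are C5 and C3 at the transition state? What has happened to the double bond there? How high does the barrier lie, and where does the step finish?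

The allyl double bond has C5-C9 of length 1.32 Å at the path's reactant end. The saddle point has C5-C3 of length 2.38 Å at the saddle point, beside C5-C9 of length 1.34 Å at the saddle point. The ring-closed structure has C5-C3 of length 1.51 Å at the product end, next to a C5-C9 distance of 1.48 Å at the path's end.

Now the energies: barriers start from the minimum on the reactant side, as gas-phase free energy (Grimme's treatment of low modes, at 298 K and 1 atm). A neural network potential named OrbMol v2 supplied both geometries and energies. Closing the ring costs a 4.9 kcal/mol barrier. The closure comes with a -39.6 kcal/mol reaction energy from start to end of the path. The path was traced from one starting conformer. The potential approximates ωB97M-V/def2-TZVPD.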